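`c1ccc(O[C:4]([CH:8]=[C:1]=[O:2])=[O:7])cc1.C[C:10](CF)=[O:3]`

The structures as drawn put a phenoxy group on C4 and a methyl and a fluoromethyl group on C10: `c1ccc(O[C:4]([CH:8]=[C:1]=[O:2])=[O:7])cc1.C[C:10](CF)=[O:3]>>C[C@@:10]1(CF)[O:7][C:4](Oc2ccccc2)=[CH:8][C:1](=[O:2])[O:3]1`. The step drawn here, read from left to right, is a [4+2] cycloaddition of an alpha-oxoketene with a carbonyl compound to a 1,3-dioxin-4-one.

What does each molecule bring? `c1ccc(O[C:4]([CH:8]=[C:1]=[O:2])=[O:7])cc1` is a phenyl ester: C4 carries the oxygen of the phenoxy group, a double bond to O7 and a single bond to C8. C8 bears one hydrogen and a double bond to C1, and C1 has a double bond to O2, so the ketene unit runs C8, C1, O2. `C[C:10](CF)=[O:3]` is a ketone: C10 holds a double bond to O3 and carries the two carbon groups, methyl and fluoromethyl.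

Which atoms join? O7 of the ester carbonyl meets C10 of the ketone, and O7-C10 forms. O3 meets the ketene carbon C1, and C1-O3 forms. These are the two new bonds, and the two molecules become one.

What happens to the double bonds? C10-O3 drops to a single bond, O7-C4 drops to a single bond, C8-C1 drops to a single bond, and C4-C8 rises to a double bond. The phenoxy group stays on C4 and the hydrogen on C8.

What is new in the product? `C[C@@:10]1(CF)[O:7][C:4](Oc2ccccc2)=[CH:8][C:1](=[O:2])[O:3]1` holds a six-membered ring with two ring oxygens, O7 and O3, both bound to C10. C10 now bears four different groups, methyl, fluoromethyl, O7 and O3, and it is drawn as a stereocentre.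

The geometries come from B3LYP-D3(BJ)/def2-SVP; the barriers, electronic energies in the gas phase, count from the complex of the two partners. Counted from the separated molecules this step's barrier at B3LYP-D3(BJ)/def2-SVP is negative, -0.3 kcal/mol: the two first bind to a complex 10.0 kcal/mol below them, and the saddle point still lies below where they started; so the barriers here count from that complex. The depth of the complex is no sharp number here: in a double-zeta basis close partners borrow each other's basis functions, and that lowers both the complex and the transition state by a few kcal/mol against the separated molecules. Between B3LYP-D3(BJ)/def2-SVP and B3LYP-D3(BJ)/def2-TZVP this step's barrier moves by +2.6 kcal/mol: from 9.7 kcal/mol to 12.3 kcal/mol. Among the 248 steps of its class computed alike the median move is +1.7 kcal/mol; between +0.8 kcal/mol and +2.4 kcal/mol lie eight of ten: this step lies over the upper end of that span. Add the class's median to a barrier at B3LYP-D3(BJ)/def2-SVP: in eight of ten or more of these steps the sum lay within 0.9 kcal/mol of the barrier at B3LYP-D3(BJ)/def2-TZVP; on a next step of the class allow for as much. For this step too the sum came within the allowance: 11.4 kcal/mol, 0.9 kcal/mol from its barrier at B3LYP-D3(BJ)/def2-TZVP; that allowance is the span's longer side: a step can lie beyond the nearer end of the span and within the allowance; with nothing added the two barriers lie 2.6 kcal/mol apart; this step is itself among the 248 steps counted.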